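`O=[C:8]1[O:3][CH2:5][CH:2]=[CH:6][C@@H:7]1Cc1ccccc1>>O=[C:8]=[O:3].c1ccc(C/[CH:7]=[CH:6]/[CH:2]=[CH2:5])cc1`

`COC[C@H:7]1[CH:6]=[CH:2][CH2:5][O:3][C:8]1=O>>COC/[CH:7]=[CH:6]/[CH:2]=[CH2:5].O=[C:8]=[O:3]`

Each of the two reactions drawn here, read from left to right, is a retro-hetero-Diels-Alder loss of carbon dioxide from a 3,6-dihydro-2-pyranone to a diene.

The benzyl member and the methoxymethyl member differ in one thing: the group on C7. The benzyl member carries a methylene bearing a phenyl ring there, the methoxymethyl member a methylene bearing a methoxy group. Everything else in the two starting materials is the same. Each is a six-membered ring closed through an ester group, with one carbon-carbon double bond in the ring. Going round the ring from the carbonyl carbon, you read C8, O3, the methylene C5, the alkene carbons C2 and C6, then C7, which is joined back to C8. In both reactions two ring bonds break, C7-C8 and C5-O3, and no bond forms between atoms that were apart. C7-C6 rises to a double bond, C2-C5 rises to a double bond, O3-C8 rises to a double bond, and C6-C2 drops to a single bond. The changed group sits directly on a reacting atom: C7 is one end of the breaking C7-C8 bond. Carbon dioxide leaves from C8, O3 and the carbonyl oxygen. What stays is an open-chain diene running from C7 to C5, with the benzyl or the methoxymethyl group on C7 at one end and the methylene C5 at the other.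

Both levels are asked on one set of geometries, optimised at B3LYP-D3(BJ)/def2-SVP; the zero of both barriers is the reactant at its lowest located minimum; no lower barrier is named where the two lie within 1.0 kcal/mol; the numbers compared are electronic energies in the gas phase.

At B3LYP-D3(BJ)/def2-SVP the barrier is 39.0 kcal/mol for the benzyl member and 40.9 kcal/mol for the methoxymethyl member; the benzyl member's is the lower by 1.9 kcal/mol.

At B3LYP-D3(BJ)/def2-TZVP one finds a barrier of 36.4 kcal/mol for the benzyl member and of 37.9 kcal/mol for the methoxymethyl member, a gap of 1.5 kcal/mol with the benzyl member as the lower.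

The benzyl member's barrier moves by -2.6 kcal/mol from B3LYP-D3(BJ)/def2-SVP to B3LYP-D3(BJ)/def2-TZVP, the methoxymethyl member's by -3.0 kcal/mol; the gap, the methoxymethyl member's barrier less the benzyl member's, goes from +1.9 kcal/mol to +1.5 kcal/mol: a move of 0.4 kcal/mol.

Over 387 counted pairs, made of 306 reactions of this class, a barrier's move has a median size of 3.0 kcal/mol, a gap's move one of 0.4 kcal/mol, and eight of ten gaps move by no more than 0.8 kcal/mol; among the 267 pairs with a called gap at B3LYP-D3(BJ)/def2-SVP the order is the same at B3LYP-D3(BJ)/def2-TZVP for 244, the other way round for none and too close to call for 23; this pair is one of those counted.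

As for a further pair of this class, what the gap is at B3LYP-D3(BJ)/def2-SVP serves as the estimate at B3LYP-D3(BJ)/def2-TZVP, and 0.8 kcal/mol is what eight of ten keep within; a barrier by itself moves by 3.0 kcal/mol in the median, at least twice as far as a gap (0.4 kcal/mol); none of these numbers says how accurate either level is.

This pair's gap moves by 0.4 kcal/mol, within the 0.8 kcal/mol that eight of ten keep; the order of the two holds, with the benzyl member the lower at B3LYP-D3(BJ)/def2-SVP as at B3LYP-D3(BJ)/def2-TZVP.

How often such an estimate holds was counted on some computed cases of the class; for further cases it may hold less often.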